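`Clc1ccccc1[CH2:5]/[CH:2]=[CH:8]\[CH:10]=[CH:9]/[CH:1]=[CH2:6]>>Clc1ccccc1/[CH:5]=[CH:2]/[CH:8]=[CH:10]\[CH:9]=[CH:1]/[CH3:6]`

`C1CC([CH2:5]/[CH:2]=[CH:8]\[CH:10]=[CH:9]/[CH:1]=[CH2:6])C1>>C1CC(/[CH:5]=[CH:2]/[CH:8]=[CH:10]\[CH:9]=[CH:1]/[CH3:6])C1`

As drawn, from left to right, either reaction is a [1,7]-sigmatropic hydrogen shift.

The single change between the two structures is the group on C5: the 2-chlorophenyl member carries a 2-chlorophenyl group there, the cyclobutyl member a cyclobutyl group. The former is a benzene ring with a chlorine on the ring carbon next to its point of attachment; the latter is a saturated ring of four carbons. Apart from that group, the two reactants share one open chain of seven carbons, running C5, C2, C8, C10, C9, C1, C6. C5 is a saturated carbon that bears H5, and the chain beyond it is a conjugated triene with the double bonds C2-C8, C10-C9 and C1-C6, ending in the methylene carbon C6. In both reactions H5-C5 breaks and H5-C6 forms. In the same step C5-C2, C8-C10 and C9-C1 each rise to a double bond, and C2-C8, C10-C9 and C1-C6 each drop to a single bond. The changed group stands directly on C5, a reacting atom, the carbon at which a bond to hydrogen breaks. Each product is again a triene, with a methyl end at C6 and the changed group on the doubly bonded carbon C5.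

Both members' barriers are counted from the reactant at its lowest located minimum; gaps of 1.0 kcal/mol or less are left uncalled; every barrier below is computed at B3LYP-D3(BJ)/def2-SVP in the gas phase; both kinds of energy are asked on one set of geometries, optimised at B3LYP-D3(BJ)/def2-SVP, with the harmonic frequencies from there; zero-point-corrected means that the zero-point energy of the harmonic vibrations is added to the electronic energy. The 2-chlorophenyl member comes to a barrier of 18.8 kcal/mol in electronic energy, the cyclobutyl member to one of 20.7 kcal/mol; the gap is 1.9 kcal/mol, and the lower barrier is the 2-chlorophenyl member's. In the zero-point-corrected energy one finds a barrier of 16.1 kcal/mol for the 2-chlorophenyl member and of 17.9 kcal/mol for the cyclobutyl member; the gap is 1.8 kcal/mol, and the lower barrier is the 2-chlorophenyl member's. Going from electronic energy to the zero-point-corrected energy, the barrier of the 2-chlorophenyl member moves by -2.7 kcal/mol, that of the cyclobutyl member by -2.8 kcal/mol; the gap between the two, counted as the cyclobutyl member's barrier less the 2-chlorophenyl member's, changes from +1.9 kcal/mol to +1.8 kcal/mol, by 0.1 kcal/mol. With 164 pairs of 66 reactions of this class counted, the same change of the kind of energy moves a barrier by 2.6 kcal/mol in the median and a pair's gap by 0.1 kcal/mol, sizes without sign; eight of ten gaps move by 0.2 kcal/mol or less; of the 102 pairs whose gap is called in electronic energy, the order is kept in the zero-point-corrected energy by 97, turned round by none and too close to call for 5; this pair is one of those counted. Should a further pair of this class come up, the gap in electronic energy carries over to the zero-point-corrected energy as it is, within 0.2 kcal/mol in eight cases of ten; a barrier by itself moves by 2.6 kcal/mol in the median, at least twice as far as a gap (0.1 kcal/mol); how true the harmonic treatment is lies outside these numbers. This pair's gap moves by 0.1 kcal/mol, within the 0.2 kcal/mol that eight of ten keep; the 2-chlorophenyl member has the lower barrier in electronic energy and in the zero-point-corrected energy alike: the order holds.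

How often such an estimate holds was counted on some computed cases of the class; for further cases it may hold less often.

Outside that comparison, on the same geometries, the more reliable ωB97M-V/def2-TZVP gives electronic barriers of 26.0 kcal/mol for the 2-chlorophenyl member and 26.9 kcal/mol for the cyclobutyl member. By those values the two barriers are too close to rank. With zero-point energy, by the same corrections as above, they become 23.3 kcal/mol for the 2-chlorophenyl member and 24.1 kcal/mol for the cyclobutyl member, so there the two barriers are too close to rank.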